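`[CH:8]#[CH:4].c1cncc([S:6][OH:2])c1`

Question: which bonds change when this sulfenic acid meets this alkyne, and what does the calculation give for the barrier of the step? The reacting sulfur S6 of `[OH:2][S:6]c1cccnc1` carries two groups: a hydroxyl group, made up of O2 and H2, and a pyridine ring, attached through a ring carbon meta to the ring nitrogen. The alkyne `[CH:8]#[CH:4]` has a triple bond between C4 and C8, and each of these carbons bears one hydrogen and no substituent. With labels on the reacting atoms, the step reads `[CH:8]#[CH:4].c1cncc([S:6][OH:2])c1>>c1cncc([S@:6]([CH:4]=[CH2:8])=[O:2])c1`. The step drawn here, read from left to right, is a syn addition of a sulfenic acid to an alkyne over five centres, giving the vinyl sulfoxide. Two bonds form and one breaks. O2-H2 breaks, C8-H2 forms at one alkyne carbon, and C4-S6 forms at the other. In the product, S6 bears the pyridine ring, C4 and a doubly bonded O2, which no longer carries a hydrogen, and S6 is drawn with a defined configuration. C4 and C8 are joined by a double bond; C4 bears S6 and one hydrogen, and C8 is a methylene end that bears the former H2 and its original hydrogen. Harmonic frequencies, geometries and energies all come from B3LYP-D3(BJ)/def2-SVP, gas phase; both barriers are heights above the separated molecules; throughout this class two molecules meet at the saddle point. The energy that vibrations keep at absolute zero, the zero-point energy, differs between starting point and saddle point: that difference is added to the electronic barrier. This step's correction, -1.3 kcal/mol, is the barrier with zero-point energy, 6.8 kcal/mol, less the electronic barrier, 8.1 kcal/mol. Four in five corrections among 338 counted steps of this class fall between -1.6 kcal/mol and -0.7 kcal/mol; the median is -1.3 kcal/mol; the step told here lies inside that range. On a further step of the class take 1.3 kcal/mol off the electronic barrier and keep a margin of 0.6 kcal/mol: that held in at least four of five counted steps. For this step the median correction gives 6.8 kcal/mol, the computed barrier 6.8 kcal/mol: a gap of 0.0 kcal/mol, inside the margin.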